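What can be read off the drawings before any number is asked for? The imine `[H]/[N:9]=[CH:4]\C` carries a methyl group and a hydrogen on its carbon C4, and only a hydrogen on its nitrogen N9. The amide `C[C:1](N)=[O:6]` carries a methyl group and an amino group on its carbonyl carbon C1, which is doubly bonded to O6. In the product `C[C@H:4]1[NH:9][C@:1](C)(N)[O:6]1` these four atoms make up a four-membered ring. Two new bonds are needed for that: C1-N9 forms and O6-C4 forms. C1-O6 drops to a single bond, and C4-N9 drops to a single bond. The reacting atoms form a ring of four atoms at the transition state as well.

What would one expect from the structures alone? The forecaster reasoned that N9 with its lone pair would be the nucleophile and C1 the electrophilic site. It reasoned that N9 would reach toward C1 at the outset, and that O6 would close onto C4 only afterward. The forecaster pictured a single saddle point that would be passed with the carbon-nitrogen bond largely made, so the path should behave as an addition and then a ring closure. The forecaster judged that the small ring, the reluctant amide carbonyl and a weakly nucleophilic imine should make the climb costly. It thought that the reaction would gain nothing or cost energy, which should push the saddle point toward the product side.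

A sceptic needs conventions before checking any of this. On the energies, what follows is electronic energy at B3LYP-D3(BJ)/def2-SVP in the gas phase wherever nothing else is named, with each barrier counted from the complex of the two partners. On the electronic measures, the charges are IAO charges and the bond orders are of Wiberg's kind, in the IAO basis.

Where do the four atoms stand near the start of the stretch, and what has been paid there? The calculation gives this answer for the two contacts: at 3% of the stretch of the path in which the bonds change the electronic energy at B3LYP-D3(BJ)/def2-SVP in the gas phase is 27.5 kcal/mol above the complex of the two partners, with C1-N9 at 2.31 Å (bond order 0.04), O6-C4 at 2.11 Å (0.07).

How high is the top? The calculation gives a barrier of 54.0 kcal/mol in electronic energy above the complex of the two partners at B3LYP-D3(BJ)/def2-SVP in the gas phase. With the second functional on the same geometry it gives a barrier of 52.4 kcal/mol in electronic energy above the complex of the two partners at ωB97M-V/def2-TZVP//B3LYP-D3(BJ)/def2-SVP in the gas phase. On the height, the blind forecast of 42.0 kcal/mol for the barrier in electronic energy above the complex of the two partners at B3LYP-D3(BJ)/def2-SVP in the gas phase came out 12.0 kcal/mol too low.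

Where on the path does that top lie? By the calculation, the transition state lies at 46% of the stretch of the path in which the bonds change. On its position, the blind forecast that the transition state would be late does not hold: judged by how far the bond changes have come, the transition state is central.

What remains to be looked at beyond the top is how the two ring bonds stand on the product side. There the calculation finds that at 76% of the stretch of the path in which the bonds change the electronic energy at B3LYP-D3(BJ)/def2-SVP in the gas phase is 38.9 kcal/mol above the complex of the two partners, with C1-N9 at 1.80 Å (bond order 0.71), O6-C4 at 1.58 Å (0.80).

Do the two new bonds keep pace? The marks to consult are the points of half change: O6-C4 is half changed at 48% of the stretch of the path in which the bonds change, and C1-N9 is half changed at 53% of that stretch. On the sequence, the blind forecast that C1-N9 would change before O6-C4 along the path stays open: the calculation does not settle it.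

And the profile as a whole? On its shape, the forecast that the path would run in two stages does not hold: the path runs in one stage.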